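A cycloaddition, the forecaster thought on seeing the two molecules side by side. I start where it started and take one step at a time.

What do I have on the page? Partner A is `[CH2:5]=[CH:8]/[CH:1]=[CH:9]/C`, which bears C1, C5, C8 and C9, and partner B is `[CH2:7]=[CH:3]C(=O)OCC#N`, which bears C3 and C7. The whole change, with labels, is `C/[CH:9]=[CH:1]/[CH:8]=[CH2:5].N#CCOC(=O)[CH:3]=[CH2:7]>>C[C@H:9]1[CH:1]=[CH:8][CH2:5][CH2:7][C@@H:3]1C(=O)OCC#N`. I read the bonds off the drawing. C5-C7 forms. C9-C3 forms. C8-C1 rises to a double bond. C5-C8 drops to a single bond, C1-C9 drops to a single bond, and C7-C3 drops to a single bond. The product holds a ring of six carbon atoms. C9 carries the methyl group. C3 carries the ester group, and the ester oxygen carries a methylene group with a cyano group on it. C5 and C7 are plain methylene ends. The approach asked about is the exo one, with the ester's carbonyl group s-cis to the C7-C3 double bond.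

Now the forecaster's reasoning. The forecaster reasoned that the methyl group would put the greater orbital weight on the far end of the diene, C5. It thought that the ester group would leave C7 as the carbon most open to attack. The bond between C5 and C7 should therefore be the tighter of the two new contacts at the saddle point. The bond between the two substituted carbons, C9 and C3, was expected to stay longer there. On the barrier, the forecaster argued that the cyano-bearing ester would make the alkene more reactive than a plain alkyl ester would be. It expected that to take something off the barrier. It also expected the exo approach to put something back on. The forecaster judged that the release of energy on ring closure and the stretched new contacts should place the saddle point on the reactant side. It guessed early.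

I commit to that and turn to the calculation. Geometry comes before energy.

Which contact do I check at the start? The one between the two unsubstituted ends. The optimised saddle point has C5-C7 measuring 2.02 Å at the transition state. The forecast of 2.12 Å for C5-C7 came out 0.10 Å too long, which counts as a hit. For scale, the path ends with C5-C7 measuring 1.53 Å at the product end of the path.

Next, the contact between the substituted carbons. Here the same structure shows C9-C3 measuring 2.61 Å at the transition state. On this distance, the forecast of 2.48 Å for C9-C3 came out 0.13 Å too short, which counts as a hit. In the finished ring I find C9-C3 measuring 1.55 Å at the product end of the path.

Lengths are one ruler. Bond orders are another, and I need a convention for them: the charges are IAO charges and the bond orders are of Wiberg's kind, in the IAO basis, at B3LYP-D3(BJ)/def2-SVP. With that in hand, C5-C7 stands at 48% of its change in bond order at the transition state. For the other new bond, C9-C3 stands at 21% of its change in bond order. Over both, the two forming bonds have made 35% of their change in bond order on average. Where does that put the saddle point on the way from reactants to product? The blind forecast that the transition state would be early holds: the transition state is early.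

I look at the electrons once more before the energy. Charge has moved between the two molecules: partner A has given up 0.18 e of charge at the transition state. The frontier orbitals give the setting for that, since the gap from the HOMO of partner A to the LUMO of partner B at B3LYP-D3(BJ)/def2-SVP, 4.3 eV, is smaller than the gap from the HOMO of partner B to the LUMO of partner A at B3LYP-D3(BJ)/def2-SVP, 7.5 eV.

Now the energy. I fix the convention before any value: the level is ωB97M-V/def2-TZVP//B3LYP-D3(BJ)/def2-SVP in the gas phase and the energies are given in electronic energy, unless something else is named; a barrier is counted from the separated molecules. What does bending the two molecules into the saddle-point shape cost, and what comes back? At the geometry level, the 17.0 kcal/mol of electronic energy to distort partner A, the 10.9 kcal/mol of electronic energy to distort partner B and the electronic interaction energy of -21.8 kcal/mol between them add up to the barrier of 6.1 kcal/mol in electronic energy above the separated molecules at B3LYP-D3(BJ)/def2-SVP in the gas phase. What lies at the end of the path? The ring closure comes with a reaction energy in electronic energy between the separate, relaxed molecules of the two sides at ωB97M-V/def2-TZVP//B3LYP-D3(BJ)/def2-SVP in the gas phase that comes to -46.1 kcal/mol.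

One question is left. How high is the climb at the level that was asked for? The calculation finds a barrier of 14.1 kcal/mol in electronic energy above the separated molecules at ωB97M-V/def2-TZVP//B3LYP-D3(BJ)/def2-SVP in the gas phase. The blind forecast of 18.5 kcal/mol for the barrier in electronic energy above the separated molecules at ωB97M-V/def2-TZVP//B3LYP-D3(BJ)/def2-SVP in the gas phase came out 4.4 kcal/mol too high.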